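In this step, which moves first: the bond being made to sulfur, or the bond being broken at oxygen? Let us put the step on the board: `CS[C:2](=[S:1])[O:3][CH2:4]/[CH:9]=[CH:8]/c1cccc(F)c1>>CS[C:2]([S:1][C@H:8](c1cccc(F)c1)[CH:9]=[CH2:4])=[O:3]`.

The step drawn here, read from left to right, is a [3,3] rearrangement of an O-allylic thiono compound to the S-allylic thiolo compound, drawn as one step.

We begin with the left side. C2 carries a methylsulfanyl group, a double bond to S1 and a single bond to O3. O3 is joined to the methylene carbon C4, C4 to C9, and C9 by a double bond to C8. C8 carries the fluorophenyl ring, and C4 carries hydrogens alone. On the right side, S1 is bonded to C8, and the chain ends in a double bond between C9 and C4.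

We can read the changes straight off the drawing. S1-C8 forms and O3-C4 breaks. C2-O3 rises to a double bond and S1-C2 drops to a single bond. C4-C9 rises to a double bond and C9-C8 drops to a single bond.

That leaves us with some open questions. Is there an intermediate between the two ends? Where between reactant and product does the transition state lie? What happens to the charge on the oxygen as it parts from C4?

At the saddle point the reacting atoms form a ring of six atoms, in a boat. The optimised structure has S1-C8 at 2.71 Å and O3-C4 at 2.05 Å at the transition state. For scale, we set beside these O3-C4 measuring 1.45 Å at the reactant end of the path and S1-C8 measuring 1.87 Å at the product end of the path.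

The charges are IAO charges and the bond orders are of Wiberg's kind, in the IAO basis, at B3LYP-D3(BJ)/def2-SVP. How far has each bond come? O3-C4 has made 65% of its change in bond order at the transition state, and S1-C8 has made 26% of its change in bond order. That brings us back to our opening question: along the path S1-C8 lags behind O3-C4. On average the two forming and breaking bonds stand at 46% of their change in bond order at the transition state, and the transition state is central. Along the path the bonds change in one stage.

Around C2, the saddle point has C2-O3 with a bond order of 1.49 at the transition state and S1-C2 with a bond order of 1.35. Along the chain, it has C4-C9 with a bond order of 1.45 and C9-C8 with a bond order of 1.45.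

Now the oxygen. Let us compare a charge of -0.30 e on O3 at the reactant end of the path with a charge of -0.40 e on O3 at the transition state. Then the sulfur: here we compare a charge of -0.20 e on S1 at the reactant end of the path with a charge of -0.21 e on S1 at the transition state.

How high is the climb? Here the level is B3LYP-D3(BJ)/def2-TZVP//B3LYP-D3(BJ)/def2-SVP in the gas phase, energies are told in electronic energy with zero-point energy and a barrier is measured from the reactant at its lowest located minimum, save where something else is named. For this step the calculation finds a barrier of 20.3 kcal/mol above the reactant at its lowest located minimum, in electronic energy with zero-point energy at B3LYP-D3(BJ)/def2-TZVP//B3LYP-D3(BJ)/def2-SVP in the gas phase.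

And where does the step end? It closes with a reaction energy that comes to -10.6 kcal/mol between the reactant and the product, each at its lowest located minimum, in electronic energy with zero-point energy at B3LYP-D3(BJ)/def2-TZVP//B3LYP-D3(BJ)/def2-SVP in the gas phase. On the same geometries the more reliable ωB97M-V/def2-TZVP puts this step's barrier 7.9 kcal/mol higher than B3LYP-D3(BJ)/def2-TZVP does.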